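`CO[c:10]1[cH:1][cH:6][cH:7]c(=O)[o:3]1.FC(F)(F)[C:8]#[CH:2]>>CO[C@:10]12[CH:1]=[CH:6][C@H:7](C(=O)[O:3]1)[C:8](C(F)(F)F)=[CH:2]2`

`O=c1o[c:10](C(F)(F)F)[cH:1][cH:6][cH:7]1.FC(F)(F)[C:8]#[CH:2]>>O=C1O[C@:10]2(C(F)(F)F)[CH:1]=[CH:6][C@H:7]1[C:8](C(F)(F)F)=[CH:2]2`

One class holds both reactions shown: taken from left to right as drawn, either one is a Diels-Alder reaction of a 2-pyrone with an alkyne.

The single change between the two structures is the group on C10: a methoxy group in the methoxy member, a trifluoromethyl group in the trifluoromethyl member. In the methoxy member the group is bound to C10 through its oxygen, in the trifluoromethyl member through its carbon. On the left-hand side of each reaction stand two molecules. One is a pyrone, a six-membered ring that holds one ring oxygen and a carbonyl group. The other is an alkyne with a trifluoromethyl group on C8 and a hydrogen on C2. On the right-hand side stands one molecule, a bridged bicycle in which C10 and C7 are the bridgeheads. Two bonds form, C7-C8 and C10-C2. No pair of atoms bonded on the left-hand side is parted on the right-hand side. C7-C6 and C1-C10 each drop to a single bond, C6-C1 rises to a double bond, and C8-C2 drops from a triple to a double bond. The changed group sits on C10 on both sides, directly on an atom whose bonds change: on the left-hand side C10 is a ring carbon with a double bond to C1, and on the right-hand side it is a bridgehead carbon that carries the new bond to C2.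

What is compared throughout is the electronic reaction energy in the gas phase; a difference of 1.0 kcal/mol or less is too close to call; above that, the lower reaction energy is the more negative or less positive one; structures are not part of the comparison: reactants and products are those optimised at B3LYP-D3(BJ)/def2-SVP for both levels; one definition serves both members: right-hand side less left-hand side, taken between the separate, relaxed molecules of the two sides.

For the reaction energy at M06-2X/def2-TZVP the calculation returns -36.9 kcal/mol for the methoxy member and -43.1 kcal/mol for the trifluoromethyl member; the difference comes to 6.2 kcal/mol, and the lower value belongs to the trifluoromethyl member.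

The reaction energies at ωB97M-V/def2-TZVP are -41.6 kcal/mol (the methoxy member) and -47.4 kcal/mol (the trifluoromethyl member); the two differ by 5.8 kcal/mol, with the trifluoromethyl member the lower.

Subtracting the methoxy member's reaction energy from the trifluoromethyl member's gives the energy of a formal exchange: the trifluoromethyl member's reaction forwards, the methoxy member's backwards.

From M06-2X/def2-TZVP to ωB97M-V/def2-TZVP, -4.7 kcal/mol is the shift of the methoxy member's reaction energy and -4.3 kcal/mol that of the trifluoromethyl member's: the difference goes from -6.2 kcal/mol to -5.8 kcal/mol, a change of 0.4 kcal/mol.

In this class, where 550 pairs of 320 reactions are counted, 0.5 kcal/mol is the median size of a difference's change, 4.8 kcal/mol that of a reaction energy's shift; in eight pairs out of ten the change is 0.8 kcal/mol or less; ranking is possible at M06-2X/def2-TZVP for 435 pairs: at ωB97M-V/def2-TZVP the ranking comes out the same in 402, opposite in none, too close to call in 33; this pair was itself counted for the class.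

Looking ahead to the next pair of this class, the difference at M06-2X/def2-TZVP serves as the estimate at ωB97M-V/def2-TZVP, to within 0.8 kcal/mol eight times out of ten; the lower member stays the lower in 402 of 435 pairs that can be ranked; single reaction energies are shifted at least twice as much, 4.8 kcal/mol against 0.5 kcal/mol in the median; whether either level is right in itself, these counts do not say.

For this pair the rule is off by 0.4 kcal/mol, a miss within the 0.8 kcal/mol that covers eight pairs in ten; and the trifluoromethyl member keeps the lower reaction energy from M06-2X/def2-TZVP to ωB97M-V/def2-TZVP.

How often such an estimate holds was counted on some computed cases of the class; for further cases it may hold less often.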